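`c1c2c(cccc2)n[c:3]([NH:5][C:6](=[O:7])[C@H:2](CC2CCCC2)c2cc(Cl)c(cc2)S(=O)(C)=O)[cH:4]1`

On the carbonyl side of this amide, C6 carries O7 and the branched carbon C2, which holds a cyclopentylmethyl chain and a benzene ring bearing chlorine and a methylsulfonyl group. On the other side, N5 carries H5 and the quinoline ring, joined through C3. Here is the molecule: `c1c2c(cccc2)n[c:3]([NH:5][C:6](=[O:7])[C@H:2](CC2CCCC2)c2cc(Cl)c(cc2)S(=O)(C)=O)[cH:4]1`. Look at the bond C6-N5, which joins those halves. The motion is a rotation around the carbon-nitrogen bond of an N-aryl amide. Both ends of the turn have the same atoms and bonds, and the quinoline ring swings with H5 around that bond. Behind the energies and structures stands OrbMol v2, which is a neural network potential.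

The forecaster saw a note on the starting form, the drawing and the kind of step, and no number. The forecaster judged the start to be the less favoured amide form, with the quinoline ring pressed against the branched carbon C2 and its cyclopentylmethyl and aryl groups. In the end form the ring could lie almost flat with the amide, with the C4 hydrogen in weak contact with O7 and the ring nitrogen beside H5, away from O7, and that led the forecaster to call the step downhill. The barrier was expected to be modest, as the electron-poor quinoline already drew on the lone pair of N5 and weakened the partial double bond C6-N5 compared with an alkyl amide. The forecaster took the cost of turning from the normal form, removed the energy of the downhill step, and then allowed for the strain the bulky groups shed as the ring swung out. At the transition state the lone pair on N5 would stand perpendicular to the carbonyl system, conjugation would be lost, and C6-N5 would stretch toward a single bond.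

Now the calculation. H5 and C3 trade places: H5 is on the side of O7 in the form it leaves, C3 in the form it reaches. The dihedral angle O7-C6-N5-H5 is about -15° in the form it leaves, 95° in the transition state and about -175° in the form it reaches. At the transition state the torsion O7-C6-N5-C3 comes to -56°; it is about -165° in the form it leaves and about 0° in the form it reaches. At the saddle point C6-N5 measures 1.44 Å; it is 1.37 Å in the form it leaves and 1.37 Å in the form it reaches. The forecast of 1.44 Å for the axis at the transition state met the computed value. The atoms around the bond come next. In the form it leaves C6-O7 is 1.22 Å, at the transition state 1.20 Å, in the form it reaches 1.21 Å. C6-C2 moves from 1.53 Å in the form it leaves to 1.52 Å at the saddle and to 1.53 Å in the form it reaches. In the form it leaves the sum of the three bond angles at N5 is 353°, at the saddle point about 355°, in the form it reaches 360°. Just one of the two paths over the top was calculated. Turn next to the quinoline ring. A turn about N5-C3 comes with the motion. In the form it leaves the tilt about N5-C3, counted from flat, is about 85°, at the saddle point about 25°, in the form it reaches about 5°. The scale is gas-phase electronic energy, from the starting form, if nothing else is said. The path passes through a saddle point 11.2 kcal/mol above the start in electronic energy. The path began from a single initial conformer. The same crossing costs a barrier of 9.5 kcal/mol in free energy (298 K, one atmosphere, low modes treated after Grimme). On the barrier in electronic energy the forecaster gave 12.5 kcal/mol, which is 1.3 kcal/mol too high. OrbMol v2 stands in for ωB97M-V/def2-TZVPD. The profile also carries a barrier of 13.6 kcal/mol in electronic energy for the way back. The second minimum sits 2.4 kcal/mol below the first in electronic energy. In free energy at 298 K the end lies at -3.6 kcal/mol against the start. The guess of -4.8 kcal/mol for the end minus the start in electronic energy proved 2.4 kcal/mol too low.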